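Faced with `[CH3:4][OH:1].c1cc(C[CH:8]=[O:7])ccn1>>[CH2:4]=[O:1].c1cc(C[CH2:8][OH:7])ccn1`, the forecaster thought of cost. An exchange lacking acid, base or metal should be expensive. As drawn, from left to right, this step is an uncatalysed transfer of two hydrogens from an alcohol to a carbonyl group. What does the drawing settle? Partner A is `[CH3:4][OH:1]`, which bears O1, H1, H4 and C4, and partner B is `[O:7]=[CH:8]Cc1ccncc1`, which bears O7 and C8. In the drawing, O1-H1 and H4-C4 break while H1-O7 and H4-C8 form. C4-O1 rises to a double bond and C8-O7 drops to a single bond.

What remains open needs either judgement or calculation. The forecaster reasoned that the carbon-hydrogen bond on C4 would be strong and not at all acidic. It reasoned that C8 would be only weakly electrophilic as a target for the moving hydrogen. The pyridine ring, behind its saturated spacer, should do little to help. The forecaster judged that the new carbonyl compound would be less stable than the aldehyde consumed, and that the step should be somewhat uphill. The barrier was thought to carry all of these costs. For the geometry, the forecaster expected the transfer between the two oxygens to be well on its way, with H1-O7 short but still stretched. It expected H4-C8 to be the longer of the two forming bonds. The forecaster concluded that a step only somewhat uphill should have a central transition state.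

Now the energies, and first their convention: unless something else is named, an energy here is an electronic energy at ωB97M-V/def2-TZVP on geometries from B3LYP-D3(BJ)/def2-SVP in the gas phase, and a barrier is counted from the complex of the two partners. How far apart do the two ends of the path lie? The calculation gives a reaction energy of 7.2 kcal/mol in electronic energy between the minima at the two ends of the path at ωB97M-V/def2-TZVP//B3LYP-D3(BJ)/def2-SVP in the gas phase. Is there any stop along the way? The path runs in one stage. What does reshaping the partners cost, and what do the distorted partners gain from each other? The electronic distortion energy of partner B at B3LYP-D3(BJ)/def2-SVP in the gas phase, 15.6 kcal/mol, is smaller than that of partner A, 49.6 kcal/mol. Between them the computed structures have an electronic interaction energy of -44.3 kcal/mol between the two distorted partners at the transition state at B3LYP-D3(BJ)/def2-SVP in the gas phase. How high is the barrier, and how much does that answer depend on the method? With the saddle point and the minima on both sides kept as optimised at B3LYP-D3(BJ)/def2-SVP, the barrier in electronic energy above the complex of the two partners in the gas phase comes to 34.0 kcal/mol at B3LYP-D3(BJ)/def2-SVP, 37.8 kcal/mol at B3LYP/6-31G(d), 31.0 kcal/mol at PBE0-D3(BJ)/def2-SVP, 30.6 kcal/mol at PBE0-D3(BJ)/def2-TZVP and 37.9 kcal/mol at ωB97M-V/def2-TZVP. The blind forecast of 38.0 kcal/mol for the barrier in electronic energy above the complex of the two partners at ωB97M-V/def2-TZVP//B3LYP-D3(BJ)/def2-SVP in the gas phase came out 0.1 kcal/mol too high, which counts as a hit.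

Next, the geometry of the saddle point, taking the forming bonds one at a time. The optimised structure has H4-C8 at 1.34 Å at the transition state. The forecast of 1.45 Å for H4-C8 came out 0.11 Å too long. On the oxygen end, the same structure has H1-O7 at 1.18 Å. The forecast of 1.25 Å for H1-O7 came out 0.07 Å too long, which counts as a hit. What of the bonds that must break? Partner A starts with H4-C4 at 1.11 Å at the reactant end of the path and O1-H1 at 0.98 Å. At the saddle point the same two bonds show H4-C4 at 1.35 Å at the transition state and O1-H1 at 1.21 Å.

Lengths alone leave open how far each bond has come, and a measure of that has to be named. Bond orders are Wiberg bond orders in the IAO basis and charges are IAO charges, at B3LYP-D3(BJ)/def2-SVP. Does charge move between the partners? Partner A has given up 0.20 e of charge at the transition state, and partner B has taken up 0.20 e of charge at the transition state. The two bonds between carbon and oxygen stand at a C4-O1 bond order of 1.35 at the transition state and a C8-O7 bond order of 1.31. On the forming side, the bond order of H4-C8 at the transition state, 0.47, and that of H1-O7, 0.45, are about the same. On the breaking side, the bond order of H4-C4 at the transition state, 0.47, and that of O1-H1, 0.42, are about the same. Measured against both ends of the path, the four forming and breaking bonds have made 51% of their change in bond order on average at the transition state. At the transition state, H4-C8, H1-O7, H4-C4 and O1-H1 are about equally far along. As to the look of the saddle point, the blind forecast that the transition state would be central holds: this is a central transition state.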